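In `Cl[C:2]1=[CH:7]C[CH:4]=[CH:5]1.FC(F)(F)[CH:1]=[O:8]>>FC(F)(F)[C@@H:1]1[C@@H:7]2C[C@@H:4]([CH:5]=[C:2]2Cl)[O:8]1`, a chlorine atom sits on C2, directly next to C7, and a trifluoromethyl group and one hydrogen sit on C1, the carbonyl carbon. As drawn, from left to right, this step is a hetero-Diels-Alder reaction of a diene with a heterodienophile. The diene `Cl[C:2]1=[CH:7]C[CH:4]=[CH:5]1` is a five-membered carbon ring with the double bonds C7-C2 and C5-C4, linked through the single bond C2-C5. Its two diene ends, C7 and C4, each carry one hydrogen and are joined by the ring's methylene carbon. The heterodienophile `[O:8]=[CH:1]C(F)(F)F` is trifluoroacetaldehyde, with C1-O8 as its carbonyl double bond. The product `FC(F)(F)[C@H:1]1[O:8][C@@H:4]2[CH:5]=[C:2](Cl)[C@H:7]1C2` is a bridged bicycle: the bridgeheads C7 and C4 are connected through the methylene carbon, through the C2-C5 unit and through the C1-O8 unit, which places an oxygen in one bridge. On the product side, C7-C1 is a new bond, joining a diene end to the carbonyl carbon, and C4-O8 is a new bond, joining the other diene end to the carbonyl oxygen. No pair of atoms is parted outright. C1-O8 drops to a single bond, C7-C2 drops to a single bond, C5-C4 drops to a single bond, and C2-C5 rises to a double bond. All energies are electronic energies in the gas phase; each reaction energy is taken between the separate, relaxed molecules of the two sides; the geometries come from B3LYP-D3(BJ)/def2-SVP and stay the same at both levels. This step's reaction energy reads -19.7 kcal/mol at B3LYP-D3(BJ)/def2-SVP and -12.2 kcal/mol at B3LYP-D3(BJ)/def2-TZVP: the reaction energy shifts by +7.5 kcal/mol. Over 648 counted steps of this class, the same change of level shifts the reaction energy by +6.6 kcal/mol in the median, by +4.2 kcal/mol to +7.8 kcal/mol in eight of ten; this step, one of those counted, lies inside that span. For a further step of this class, add 6.6 kcal/mol to its reaction energy at B3LYP-D3(BJ)/def2-SVP to estimate the one at B3LYP-D3(BJ)/def2-TZVP, allowing 2.4 kcal/mol, that span's farthest reach from its median; that margin is on the change of level alone. Worked on this step, -19.7 kcal/mol plus 6.6 kcal/mol makes -13.1 kcal/mol; at B3LYP-D3(BJ)/def2-TZVP the calculation gives -12.2 kcal/mol; the difference, 0.9 kcal/mol, is inside the margin. B3LYP-D3(BJ)/def2-TZVP puts this step's reaction energy too high: on the same geometries ωB97M-V/def2-TZVP gives -20.8 kcal/mol.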